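The azomethine ylide `CC(C)/[CH:3]=[N+:4](\C)[CH2-:6]` has two carbon ends on N4, which bears a methyl group and the formal positive charge. C3 carries an isopropyl group and one hydrogen and is drawn doubly bonded to N4, while C6 is a methylene end with the formal negative charge. The alkyne `CC[C:2]#[CH:9]` has an ethyl group on C2 and a hydrogen on the terminal carbon C9. Each molecule thus brings one substituted and one unsubstituted reacting carbon, and two ways of joining them exist. On the path named substituted carbon at unsubstituted carbon, drawn as `CC(C)/[CH:3]=[N+:4](\C)[CH2-:6].CC[C:2]#[CH:9]>>CC[C:2]1=[CH:9][C@H:3](C(C)C)[N:4](C)[CH2:6]1`, C3-C9 and C6-C2 form, and the product is `CCC1=C[C@H](C(C)C)N(C)C1`. On the path named substituted carbon at substituted carbon, drawn as `CC(C)/[CH:3]=[N+:4](\C)[CH2-:6].CC[C:2]#[CH:9]>>CC[C:2]1=[CH:9][CH2:6][N:4](C)[C@H:3]1C(C)C`, C3-C2 and C6-C9 form, and the product is `CC[C:2]1=[CH:9][CH2:6][N:4](C)[C@H:3]1C(C)C`. Both products are drawn with a five-membered ring that contains N4. In both, C3-N4 drops to a single bond and the triple bond of the alkyne appears as a ring double bond. The two products differ in what lies between the substituted ring carbons: C3 and C2 are directly bonded in the product of the substituted carbon at substituted carbon path, and C9 separates them in the other.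

The next question is which joining should have the lower barrier. The forecaster reasoned that the ylide would be the nucleophilic partner and, probably mistakenly, that its filled frontier orbital would be polarized toward C3, when C6 more likely has the larger lobe. It argued that the isopropyl group would push electron density onto C3, which is probably wrong, as an alkyl donor tends to shift π density toward the far end. The forecaster thought that the alkyne would be the electron-poor partner, with the larger lobe of its empty orbital on C9. The ethyl group on C2 should shrink the share of C2 in that orbital. Matching the supposed large lobes of C3 and C9 would lead to the substituted carbon at unsubstituted carbon path. The forecaster argued that the isopropyl and ethyl groups would be forced toward each other on the rival path. The isopropyl end should face only the hydrogen of C9 on the other. The forecaster judged that both effects would be alkyl effects and that the two barriers should lie fairly close. The forecaster expected that the substituted carbon at unsubstituted carbon path would have the lower barrier and that the gap would be clear.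

Unless something else is named, barriers are counted from the separated molecules and given in electronic energy, in the gas phase, at ωB97M-V/def2-TZVP//B3LYP-D3(BJ)/def2-SVP. The blind forecast that the substituted carbon at unsubstituted carbon path would have the lower barrier holds: the barrier in electronic energy above the separated molecules at ωB97M-V/def2-TZVP//B3LYP-D3(BJ)/def2-SVP in the gas phase on the substituted carbon at unsubstituted carbon path, -0.9 kcal/mol, is lower than that on the substituted carbon at substituted carbon path, 0.3 kcal/mol. As to the size of the gap, the blind forecast of 2.0 kcal/mol for the gap by which the substituted carbon at unsubstituted carbon path would lie below the other, both barriers taken in electronic energy above the separated molecules at ωB97M-V/def2-TZVP//B3LYP-D3(BJ)/def2-SVP in the gas phase, came out 0.8 kcal/mol too large, which counts as a hit.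

What do the saddle points look like? The reacting atoms form a ring of five atoms in each of them. In the optimised geometries, C6-C2 at the transition state of the substituted carbon at unsubstituted carbon path, 2.55 Å, is shorter than C3-C9, 2.60 Å. The charges are IAO charges and the bond orders are of Wiberg's kind, in the IAO basis, at B3LYP-D3(BJ)/def2-SVP. C6-C2 and C3-C9 are about equally far along at the transition state of the substituted carbon at unsubstituted carbon path. On the rival path, C3-C2 at the transition state of the substituted carbon at substituted carbon path, 2.67 Å, is longer than C6-C9, 2.49 Å. Where do the saddle points stand along the paths? The transition state is early in both paths.

Now the two barriers can be set side by side: the barrier in electronic energy above the separated molecules at ωB97M-V/def2-TZVP//B3LYP-D3(BJ)/def2-SVP in the gas phase of the substituted carbon at unsubstituted carbon path lies 1.2 kcal/mol below that of the substituted carbon at substituted carbon path. The substituted carbon at unsubstituted carbon path is favoured over the substituted carbon at substituted carbon path, of the paths computed.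

How do the two saddle points compare in charge? At the isopropyl-bearing carbon, the charge on C3 at the transition state of the substituted carbon at substituted carbon path, -0.17 e, and that at the transition state of the substituted carbon at unsubstituted carbon path, -0.15 e, are about the same. At the methylene end, the charge on C6 at the transition state of the substituted carbon at unsubstituted carbon path, -0.34 e, is more negative than that at the transition state of the substituted carbon at substituted carbon path, -0.31 e. The two alkyne carbons carry -0.28 e on C9 at the transition state of the substituted carbon at unsubstituted carbon path and -0.05 e on C2. On the rival path, the same atoms carry -0.27 e on C9 at the transition state of the substituted carbon at substituted carbon path and -0.07 e on C2.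

Turning to the two products, the reaction energy in electronic energy between the separate, relaxed molecules of the two sides at ωB97M-V/def2-TZVP//B3LYP-D3(BJ)/def2-SVP in the gas phase on the substituted carbon at substituted carbon path, -92.1 kcal/mol, and that on the substituted carbon at unsubstituted carbon path, -92.6 kcal/mol, are about the same. For the method that supplied the geometries, the barrier in electronic energy above the separated molecules at B3LYP-D3(BJ)/def2-SVP in the gas phase on the substituted carbon at substituted carbon path, -1.9 kcal/mol, is higher than that on the substituted carbon at unsubstituted carbon path, -3.0 kcal/mol.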